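When these two molecules close a ring, which alkene carbon ends up bonded to nitrogen? The dipole is `O=C1CC[N+:2](=[CH2:9])[N-:8]1`. N2 carries a formal positive charge and a double bond to the methylene carbon C9; its ring neighbour N8 carries the formal negative charge and is bonded to the carbonyl carbon. The alkene is `CO[C:3](C)=[CH2:4]`. C3 bears a methoxy group and a methyl group, and C4 is a bare methylene end. The dipole offers C9 and N8, the alkene offers C3 and C4, and each atom of one pair can meet either atom of the other.

Two pairings are open. In one, C9 joins C3 and N8 joins C4: `O=C1CC[N+:2](=[CH2:9])[N-:8]1.CO[C:3](C)=[CH2:4]>>CO[C@@:3]1(C)[CH2:9][N:2]2CCC(=O)[N:8]2[CH2:4]1`. The substituted carbon then has a carbon of the dipole as its new partner. In the other, C9 joins C4 and N8 joins C3: `O=C1CC[N+:2](=[CH2:9])[N-:8]1.CO[C:3](C)=[CH2:4]>>CO[C@@:3]1(C)[N:8]2C(=O)CC[N:2]2[CH2:9][CH2:4]1`. Here the substituted carbon has nitrogen as its new partner. Either way two bonds form, C9-N2 drops to a single bond, and C3-C4 drops to a single bond. Each pairing comes with two shapes of transition state, exo and endo, with the methyl group as the reference. That makes four paths: the exo and the endo substituted carbon at carbon paths, and the exo and the endo substituted carbon at nitrogen paths. What do the four transition states look like, what barrier does each path have, and what goes with that barrier?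

Begin with the pairing that bonds C9 to C3. The exo transition state shows 2.11 Å for C9-C3 and 2.25 Å for N8-C4 at the transition state of the exo substituted carbon at carbon path. The endo transition state shows 2.11 Å for C9-C3 and 2.18 Å for N8-C4 at the transition state of the endo substituted carbon at carbon path. For the pairing that bonds C9 to C4, the exo transition state shows 2.07 Å for C9-C4 and 2.53 Å for N8-C3 at the transition state of the exo substituted carbon at nitrogen path, and the endo one shows 2.15 Å for C9-C4 and 2.57 Å for N8-C3 at the transition state of the endo substituted carbon at nitrogen path.

How far have the forming bonds come by then? The bond orders are of Wiberg's kind, in the IAO basis, at B3LYP-D3(BJ)/def2-SVP. On that measure, the two forming bonds have made 37% of their change in bond order on average at the transition state of the exo substituted carbon at carbon path, and the two forming bonds have made 41% of their change in bond order on average at the transition state of the endo substituted carbon at carbon path. At the other pairing, the two forming bonds have made 31% of their change in bond order on average at the transition state of the exo substituted carbon at nitrogen path, and the two forming bonds have made 27% of their change in bond order on average at the transition state of the endo substituted carbon at nitrogen path.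

How high is each barrier? Unless something else is named, barriers are counted from the separated molecules and given in electronic energy, in the gas phase, at ωB97M-V/def2-TZVP//B3LYP-D3(BJ)/def2-SVP. The calculation places the four paths in rising order of the barrier in electronic energy above the separated molecules at ωB97M-V/def2-TZVP//B3LYP-D3(BJ)/def2-SVP in the gas phase: the endo substituted carbon at nitrogen path, 7.3 kcal/mol; the exo substituted carbon at nitrogen path, 10.3 kcal/mol; the exo substituted carbon at carbon path, 18.3 kcal/mol, and the endo substituted carbon at carbon path, 19.2 kcal/mol, about the same. Of the two shapes at nitrogen, the endo substituted carbon at nitrogen path is favoured over the exo substituted carbon at nitrogen path, of the paths computed. In the computed energies, the barrier in electronic energy above the separated molecules at ωB97M-V/def2-TZVP//B3LYP-D3(BJ)/def2-SVP in the gas phase of the endo substituted carbon at nitrogen path lies 3.0 kcal/mol below that of the exo substituted carbon at nitrogen path. Across the two pairings, the barrier in electronic energy above the separated molecules at ωB97M-V/def2-TZVP//B3LYP-D3(BJ)/def2-SVP in the gas phase of the endo substituted carbon at carbon path lies 11.9 kcal/mol above that of the endo substituted carbon at nitrogen path.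

How evenly do the two new bonds form at each transition state? In rising order of the synchronicity at the transition state: the endo substituted carbon at nitrogen path, 0.54, and the exo substituted carbon at nitrogen path, 0.55, about the same; the exo substituted carbon at carbon path, 0.87, and the endo substituted carbon at carbon path, 0.89, about the same. Take the two bonds of each nitrogen path in turn. C9-C4 is further along than N8-C3 at the transition state of the exo substituted carbon at nitrogen path. Likewise, at the transition state of the endo substituted carbon at nitrogen path, N8-C3 is less advanced than C9-C4.

Where on the way to the products does each transition state stand? The transition state of the exo substituted carbon at carbon path is early, and the transition state of the endo substituted carbon at carbon path is central. At the other pairing, the transition state of the exo substituted carbon at nitrogen path is early, and the transition state of the endo substituted carbon at nitrogen path is early.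

Last come the products. In those of the pairing at nitrogen, C3 carries the methoxy group, the methyl group, C4 and N8. In those of the pairing at carbon, C3 carries the methoxy group, the methyl group, C4 and C9. For these products, in rising order of the reaction energy in electronic energy between the separate, relaxed molecules of the two sides at ωB97M-V/def2-TZVP//B3LYP-D3(BJ)/def2-SVP in the gas phase: the endo substituted carbon at nitrogen path, -43.3 kcal/mol, and the exo substituted carbon at nitrogen path, -43.3 kcal/mol, about the same; the endo substituted carbon at carbon path, -39.8 kcal/mol, and the exo substituted carbon at carbon path, -39.8 kcal/mol, about the same.

Does the reaction energy go along with the barrier here?

Among the four paths, in every pair that differs in both, the lower barrier in electronic energy above the separated molecules at ωB97M-V/def2-TZVP//B3LYP-D3(BJ)/def2-SVP in the gas phase goes with the lower reaction energy between the separate, relaxed molecules of the two sides; in one further pair the barrier differs though the reaction energy does not.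

And the share of bond change made at the transition state?

Among the four paths, in every pair that differs in both, the lower barrier in electronic energy above the separated molecules at ωB97M-V/def2-TZVP//B3LYP-D3(BJ)/def2-SVP in the gas phase goes with the smaller mean share of their change in bond order that the two forming bonds have made at the transition state; in one further pair the barrier differs though that share does not.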